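The question is which bonds change in `C[O:3][C:2](=O)[NH:1][CH2:8]O>>C[O:3][CH2:8]O.O=[C:2]=[NH:1]`, what barrier this step has in two kinds of calculation, and what its class allows for on a next step. C8-O3 forms, C8-N1 breaks and C2-O3 breaks in this step, and N1-C2 rises to a double bond. By its class are meant the steps of two public data sets, computed anew, that share its pattern of bonds formed, broken and changed in order between the same elements. The reactant is one molecule, a methyl carbamate whose nitrogen also carries a hydroxymethyl group. Its reacting atoms lie in a chain that runs O3, C2, N1, C8. C2 is the carbamate carbon: it bears N1, the methoxy oxygen O3 and the carbonyl oxygen, which has no label and keeps its double bond to C2 on both sides of the arrow. O3 carries the methyl group, and that group stays on O3. N1 bears one hydrogen besides C2 and C8, and it keeps that hydrogen. C8 is a methylene carbon: it bears two hydrogens and a hydroxyl group, and all three stay on it. In the reactant, C2 and N1 stand between O3 and C8. The step joins these two ends of the chain. At the saddle point the reacting atoms C8, N1, C2 and O3 form a ring of four atoms. Two molecules come out of the one. One is methoxymethanol: the new bond C8-O3 ties the methoxy oxygen to the methylene carbon, which now bears O3 and the hydroxyl group. The other is isocyanic acid: C2 now has two neighbours, the nitrogen and the oxygen, each by a double bond, and N1 bears C2 and its hydrogen. Gas phase, electronic energies, barriers from the minimum at the reactant end of the path; the geometries come from B3LYP-D3(BJ)/def2-SVP. The barrier of this step: 85.8 kcal/mol at M06-2X/def2-TZVP; 83.2 kcal/mol at ωB97M-V/def2-TZVP; the move, -2.6 kcal/mol. The class's own record, 143 steps computed alike: a median move of -3.2 kcal/mol, eight of ten from -3.8 kcal/mol to -2.0 kcal/mol: this step lies inside that span. Add the class's median to a barrier at M06-2X/def2-TZVP: in eight of ten or more of these steps the sum lay within 1.2 kcal/mol of the barrier at ωB97M-V/def2-TZVP; on a next step of the class allow for as much. For this step too the sum came within the allowance: 82.6 kcal/mol, 0.6 kcal/mol from its barrier at ωB97M-V/def2-TZVP; taken as it is, the barrier at M06-2X/def2-TZVP misses that at ωB97M-V/def2-TZVP by 2.6 kcal/mol; this step is itself among the 143 steps counted.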